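The reaction as drawn is `FC(F)[C:5]#[N+:1][S-:2].CC[C:8](C=O)=[CH2:7]>>CC[C@:8]1(C=O)[C:5](C(F)F)=[N:1][S:2][CH2:7]1`. At the reactant end of the path the two partners are those on the left of this line. In the first, a difluoromethyl group is attached to C5, C5 is triply bonded to N1, and N1 carries S2, with a formal plus charge on N1 and a formal minus charge on S2. The second partner is an alkene: C7 is a methylene end, doubly bonded to C8, and C8 carries an ethyl group and a formyl group.

The molecule on the right holds a five-membered ring. Going round that ring from C8, one meets C5, N1, S2 and C7, and then C8 again. The ethyl and formyl groups both stay on C8, and the difluoromethyl group stays on C5. Two bonds form: C5-C8 and S2-C7. C8-C7 drops to a single bond. C5-N1 is drawn as a triple bond on the left and as a double bond on the right. The formal charges on N1 and S2 are absent from the drawing on the right.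

As drawn, from left to right, this step is a 1,3-dipolar cycloaddition of a nitrile sulfide to an alkene.

What happens between these two drawings? The atoms to watch are the two pairs that end up bonded, C5 with C8 and S2 with C7, so the first question is where they stand at a point on the climb. Barriers are counted from the complex of the two partners; unless something else is named they are given in electronic energy, in the gas phase, at B3LYP-D3(BJ)/def2-SVP. The bond orders are of Wiberg's kind, in the IAO basis. In the calculation, at 23% of the stretch of the path in which the bonds change the electronic energy at B3LYP-D3(BJ)/def2-SVP in the gas phase is 7.1 kcal/mol above the complex of the two partners, with C5-C8 at 2.55 Å (bond order 0.09), S2-C7 at 2.75 Å (0.18).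

Where is the top of the climb, and how high is it? The transition state lies at 41% of the stretch of the path in which the bonds change. The computed path gives the step a barrier of 9.1 kcal/mol in electronic energy above the complex of the two partners at B3LYP-D3(BJ)/def2-SVP in the gas phase. Beside it stands a barrier of 11.0 kcal/mol in electronic energy above the complex of the two partners at ωB97M-V/def2-TZVP//B3LYP-D3(BJ)/def2-SVP in the gas phase.

How far have the bond changes come at that top? Judged by how far the bond changes have come, the transition state is early.

Does the path pause anywhere between its two ends, or does it run through in one go? The path runs in one stage.

Two bonds form on this path, which leaves one more question: do they change together or one after the other? Each new bond has its own midpoint on the stretch: C5-C8 is half changed at 60% of the stretch of the path in which the bonds change, and S2-C7 is half changed at 54% of that stretch.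

Past the transition state, the same two pairs of atoms are again the thing to look at, along with the energy. The calculation finds that at 75% of the stretch of the path in which the bonds change the electronic energy at B3LYP-D3(BJ)/def2-SVP in the gas phase is 4.5 kcal/mol below the complex of the two partners, with C5-C8 at 1.90 Å (bond order 0.67), S2-C7 at 2.27 Å (0.75). At 75% of that stretch the path is not yet at its end: the energy there lies 28.5 kcal/mol above the minimum at the product end of the path. The step has a reaction energy of -33.0 kcal/mol in electronic energy between the minima at the two ends of the path at B3LYP-D3(BJ)/def2-SVP in the gas phase. For steps of this kind the more reliable ωB97M-V/def2-TZVP puts the reaction energy about 10 kcal/mol lower than B3LYP-D3(BJ)/def2-SVP does, which would make it about -43 kcal/mol for this step.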